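Read two drawings with me, in this order: `C[CH:5]=[O:7].O[C:4]#[CH:9]>>C[C@@H:5]1[O:7][C:4](O)=[CH:9]1` and `C[CH3:12].O[C:10](=[O:14])[C-:3]=[NH2+:2]>>C[CH2:12][C:3](=[C:10](O)[OH:14])[NH2:2]`. We will call them the first reaction and the second reaction, and every atom that matters carries a label, which you will want to keep in view.

What goes into the first reaction? Acetaldehyde stands on the left, with a methyl group on its carbonyl carbon C5, one hydrogen on that same carbon, and the carbonyl oxygen O7. Its partner is a short alkyne, ethynol, whose triple bond joins C4 to C9; C4 bears a hydroxy group and C9 bears one hydrogen. Now read across the arrow. Here C5-C9 forms, joining the carbonyl carbon to the alkyne end that holds the hydrogen. O7-C4 forms as well, joining the carbonyl oxygen to the alkyne carbon that holds the hydroxy group. Two new bonds, then, and each one runs from the aldehyde to the alkyne. C5-O7 drops to a single bond, and C4-C9 drops from a triple to a double bond. Every hydrogen stays on its atom: the methyl group, C5, C9 and the hydroxy group keep theirs, and no bond to hydrogen forms or breaks. At the end there is a ring that was absent at the start. The product is a four-membered ring of C5, O7, C4 and C9, one oxygen and three carbons, with the double bond between C4 and C9 inside it. C5 now holds four different groups: the methyl group, its hydrogen, O7 and C9. C4 now carries two oxygens, O7 and the hydroxy oxygen. At the saddle point the reacting atoms form a ring of four atoms.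

All barriers here stand at ωB97M-V/def2-TZVP on geometries from B3LYP-D3(BJ)/def2-SVP in the gas phase; each barrier is counted from the separated molecules. Temperature 298.15 K; zero-point and thermal terms from a frequency calculation at B3LYP-D3(BJ)/def2-SVP. For the first reaction, in kcal/mol: 40.3 in electronic energy, 41.2 with zero-point energy, 40.3 as an enthalpy, 52.3 as a free energy (harmonic, 1 atm), 50.5 as a free energy (low modes after Grimme, 1 M).

Turn now to the second reaction. What goes in here? Ethane is one partner: two carbons and six hydrogens. C12 is one of its carbons, and H12 is one of the three hydrogens on C12. The other partner bears a carboxylic acid group whose carbon is C10, with O14 as the doubly bonded oxygen and an unlabelled hydroxy group beside it. C10 is joined to C3, and C3 carries a formal negative charge and a double bond to N2. N2 carries a formal positive charge and two hydrogens. C3 has two neighbours in this drawing, C10 and N2.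

Read across the arrow again. C12-C3 forms, tying the ethane carbon to the negatively charged carbon of the partner. O14-H12 forms, and C12-H12 breaks: H12 leaves C12 and ends up on the oxygen that was the carbonyl oxygen. That makes two bonds formed and one broken. C3-N2 drops to a single bond, C10-O14 drops to a single bond, and C10-C3 rises to a double bond. On the right stands an open chain: the ethane has become an ethyl group on C3, N2 is now an amino group on C3, and C3 is doubly bonded to C10, which bears two hydroxy groups. The formal charges of the start have gone. At the saddle point five of the six named atoms form a ring, namely C12, C3, C10, O14 and H12, and C3-N2 lies outside it.

The barrier of the second reaction, kind by kind, in kcal/mol: 44.8 (electronic energy), 43.5 (with zero-point energy), 42.7 (enthalpy), 54.5 (free energy, harmonic, 1 atm), 52.6 (free energy, low modes after Grimme, 1 M).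

Now count the species in each drawing: two on the left of the arrow and one on the right, in both reactions. From 1 atm to 1 M both free-energy barriers fall by 1.9 kcal/mol at 298.15 K (RT ln 24.46): in each reaction two molecules become one saddle point. The low modes' treatment after Grimme moves the first reaction's barrier by about +0.2 and the second's by about 0.0 kcal/mol in the last step, apart from the standard state.

Go back to the drawings and set them next to each other. Each reaction joins two carbons that stood in separate molecules, one new carbon-carbon bond apiece. Each also makes a second new bond, and here they part: a carbon-oxygen bond in the first reaction, an oxygen-hydrogen bond in the second reaction. The first reaction closes a ring and keeps every hydrogen in place; the second reaction ends in an open chain and moves one hydrogen from carbon to oxygen. The first reaction starts from two molecules with no formal charges anywhere, while the second reaction starts from a hydrocarbon and a partner with a pair of opposite formal charges. Nitrogen appears in the second reaction alone. Count the heavy atoms and you get six in the first reaction and seven in the second reaction. Side by side, in the second reaction a hydrogen is among the atoms whose bonds form or break, in the first reaction none is; both start from two molecules and end as one; the two are paired because their electronic barriers lie within 5.0 kcal/mol, their heavy atoms within three, they share no molecule and are not of one class.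

The second reaction's barrier is the higher in both: by 4.5 kcal/mol in electronic energy and by 2.1 kcal/mol in free energy (low modes after Grimme, 1 M), a gap narrower by 2.4 kcal/mol. Zero-point energy gives +2.2, the step to enthalpy -0.1, the step to free energy +0.2 and the last step +0.1 kcal/mol to the first reaction's barrier less the second's: in sum +2.4 kcal/mol, from -4.5 kcal/mol in electronic energy to -2.1 kcal/mol in free energy (low modes after Grimme, 1 M); a plus raises the first reaction's barrier against the second's. No other step moves the gap as far as zero-point energy does; among pairs of this kind (a hydrogen at the changing bonds in one reaction alone; both from two molecules to one) drawn as this one is, computed alike, in which one step leads at all, it is that step in 57 of every 100. With zero-point energy the second reaction's barrier changes by -1.3 and the first reaction's by +0.9 kcal/mol: the lower step, by 2.2 kcal/mol, is the second reaction's.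

In the second reaction the bond that breaks is C12-H12, which sits on the ethane at the carbon that ends up joined to C3. Across the pair, the first reaction has six modes above 2,500 cm-1 in the two separate molecules and six at the saddle point; the second has nine and eight; in both the first count equals the number of bonds to hydrogen atoms; the second reaction has one such mode fewer at its saddle point and one bond to hydrogen that breaks, C12-H12; the first reaction has none fewer and none that breaks. Taking the stretches of bonds to hydrogen apart from everything else, of the two zero-point steps the modes above 2,500 cm-1 give -0.4 in the first reaction and -4.3 kcal/mol in the second, 3.9 kcal/mol apart, the lower in the second reaction; all other modes together give +1.3 in the first and +3.0 kcal/mol in the second. Our own pair has a hydrogen changing partners in the second reaction alone, and as in 67 of 100 pairs of this kind, the reaction with a hydrogen among the atoms whose bonds form or break has the lower zero-point step; this share is counted over all pairs of the kind, and asks only which zero-point step is the lower. In the second reaction one stretch of a bond to hydrogen, a mode above 2,500 cm-1, is there in the two separate molecules and not at the saddle point: that of the bond that breaks; its zero-point energy comes off the barrier; of the 3.9 kcal/mol that the modes above 2,500 cm-1 put between the two zero-point steps, all other modes together take back 1.7 kcal/mol.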